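`CC(=O)/[CH:4]=[N+:7](/C)[O-:8].CCC[CH:6]=[CH2:1]`

We start with what stands on the board: an acetyl group on C4, a methyl group on N7 and O8 bonded to N7, and on the other molecule a propyl group on C6, with C1 as a bare methylene end. Here is the reaction as we draw it: `CC(=O)/[CH:4]=[N+:7](/C)[O-:8].CCC[CH:6]=[CH2:1]>>CCC[C@H:6]1[O:8][N:7](C)[C@H:4](C(C)=O)[CH2:1]1`. As drawn, from left to right, this step is a 1,3-dipolar cycloaddition of a nitrone to an alkene. We see two bonds form, C4-C1 and O8-C6, and a five-membered ring closes through C1, C4, N7, O8 and C6. C4-N7 drops to a single bond, and C1-C6 drops to a single bond as well. The path we follow is endo, with the carbonyl of the acetyl group s-trans to the C4-N7 double bond, and at its transition state the reacting atoms form a ring of five atoms.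

The forecaster reasoned that the acetyl group on C4 should speed the addition a little by lowering the frontier orbitals of the dipole. The forecaster thought that the propyl group on C6 should help too by raising the donating orbital of the alkene. It judged the barrier from what one concerted step between neutral and modestly activated partners should cost. The forecaster argued that turning one carbon-carbon pi bond and one carbon-nitrogen pi bond into two new single bonds should release energy. It expected the lost conjugation of the acetyl group with the nitrone to count in that estimate as well.

How high is the saddle point? Here the level is ωB97M-V/def2-TZVP//B3LYP-D3(BJ)/def2-SVP in the gas phase, energies are told in electronic energy and a barrier is measured from the separated molecules, save where something else is named. The calculation gives a barrier that comes to 13.2 kcal/mol in electronic energy above the separated molecules at ωB97M-V/def2-TZVP//B3LYP-D3(BJ)/def2-SVP in the gas phase. The blind forecast of 14.0 kcal/mol for the barrier in electronic energy above the separated molecules at ωB97M-V/def2-TZVP//B3LYP-D3(BJ)/def2-SVP in the gas phase proved 0.8 kcal/mol too high, which counts as a hit.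

Now we walk through the kinds of energy. With zero-point energy included, we have a barrier that comes to 14.4 kcal/mol in electronic energy with zero-point energy above the separated molecules at ωB97M-V/def2-TZVP//B3LYP-D3(BJ)/def2-SVP in the gas phase. We take the enthalpy of activation as the difference in heat content between the transition state and the starting point at constant pressure. On the board that becomes a barrier that comes to 13.9 kcal/mol in enthalpy above the separated molecules at ωB97M-V/def2-TZVP//B3LYP-D3(BJ)/def2-SVP in the gas phase. Free energy brings us to a barrier that comes to 27.4 kcal/mol in free energy (harmonic, 1 atm) above the separated molecules at ωB97M-V/def2-TZVP//B3LYP-D3(BJ)/def2-SVP in the gas phase. Another treatment of the low modes leaves us with a barrier that comes to 28.0 kcal/mol in free energy (low modes after Grimme, 1 atm) above the separated molecules at ωB97M-V/def2-TZVP//B3LYP-D3(BJ)/def2-SVP in the gas phase. Then we change the standard state, and the harmonic route stands at a barrier that comes to 25.5 kcal/mol in free energy (harmonic, 1 M) above the separated molecules at ωB97M-V/def2-TZVP//B3LYP-D3(BJ)/def2-SVP in the gas phase. The route with the other low-mode treatment stands at a barrier that comes to 26.1 kcal/mol in free energy (low modes after Grimme, 1 M) above the separated molecules at ωB97M-V/def2-TZVP//B3LYP-D3(BJ)/def2-SVP in the gas phase.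

Now the zero. So far we count from the separated molecules. The two partners can also start from their complex, the minimum at the reactant end of the path. From there we write a barrier that comes to 17.8 kcal/mol in electronic energy above the complex of the two partners at ωB97M-V/def2-TZVP//B3LYP-D3(BJ)/def2-SVP in the gas phase. In enthalpy the same start gives a barrier that comes to 17.2 kcal/mol in enthalpy above the complex of the two partners at ωB97M-V/def2-TZVP//B3LYP-D3(BJ)/def2-SVP in the gas phase. In free energy we arrive at a barrier that comes to 21.6 kcal/mol in free energy (harmonic, 1 M) above the complex of the two partners at ωB97M-V/def2-TZVP//B3LYP-D3(BJ)/def2-SVP in the gas phase.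

Where does the step lead? We find a reaction energy that comes to -30.5 kcal/mol in electronic energy between the minima at the two ends of the path at ωB97M-V/def2-TZVP//B3LYP-D3(BJ)/def2-SVP in the gas phase. We also have a reaction energy that comes to -23.1 kcal/mol in electronic energy between the minima at the two ends of the path at B3LYP-D3(BJ)/def2-SVP in the gas phase. We note a reaction energy that comes to -35.3 kcal/mol in electronic energy between the separate, relaxed molecules of the two sides at ωB97M-V/def2-TZVP//B3LYP-D3(BJ)/def2-SVP in the gas phase. The blind forecast of -28.0 kcal/mol for the reaction energy in electronic energy between the separate, relaxed molecules of the two sides at ωB97M-V/def2-TZVP//B3LYP-D3(BJ)/def2-SVP in the gas phase proved 7.3 kcal/mol too high.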